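Bonds at copper and at one aryl carbon change in this step: `c1ccc(C2=NCCN2Cc2cc[c:1]([I:2])cc2)cc1.[Cu:3]<-1(<-[n]2ccccc2-c2cccc[n]12)[N:4]1C(CCC1)=O>>[Cu:3]<-1([c:1]2ccc(CN3C(=NCC3)c3ccccc3)cc2)([I:2])(<-[n]2c(cccc2)-c2[n]1cccc2)[N:4]1CCCC1=O`. In the drawing Cu3-C1 and Cu3-I2 form while C1-I2 breaks. As drawn, the step is an oxidative addition of an aryl halide to a neutral copper complex. The aryl partner is a para-disubstituted benzene ring, in which C1 carries I2 and the para carbon carries a methylene group. That methylene group links to a ring nitrogen of a five-membered dihydroimidazole, and the ring carbon between the two nitrogens of that ring bears a phenyl group. The origin of both energies and geometries is OrbMol v2 (a neural network potential). In the starting complex Cu3 carries bipyridine and a deprotonated pyrrolidinone. The pyridine rings of the bipyridine are six-membered and joined by a carbon-carbon bond, and the lactam ring containing N4 is five-membered, with its carbonyl carbon bonded to N4. The drawing of the end places C1, I2, N4 and both bipyridine nitrogens on Cu3.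

The drawing leaves several matters open. Do the drawn molecules begin as separate species? The two molecules form a single complex at the start. Does I2 or C1 already sit on the metal at that stage? At the start the aryl halide lies beside the complex and is not bound to Cu3, so the barrier holds its whole approach. Which spin state applies? The complex was taken as a singlet throughout.

How far has the C1-I2 bond stretched at the top of the path? At the saddle point C1-I2 measures 2.42 Å; it is 2.09 Å before the step and 2.99 Å after the step. How far along is the aryl carbon on its way to the metal? At the transition state Cu3-C1 is 2.03 Å, after the step 1.90 Å. Has iodine arrived on copper by then? Cu3-I2 is 2.52 Å in the transition structure and 2.47 Å after the step. How do the angles around the metal change? The angle C1-Cu3-I2 is 63° in the transition state and 85° after the step, and the angle N4-Cu3-C1 passes from 95° in the transition structure to 86° after the step. Does the lactam nitrogen stay on the metal throughout? At the saddle point Cu3-N4 is 1.97 Å, after the step 1.91 Å.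

OrbMol v2 aims to copy ωB97M-V/def2-TZVPD, and a small network trained at that level on similar steps corrected the electronic energies. What do these energies leave out? The electronic energies hold no zero-point energy. Barriers count from the starting minimum, in gas-phase electronic energy. The step carries an 18.0 kcal/mol barrier. The barrier counts from one arrangement and conformer of the partners, and a lower one may exist. The end lies 14.9 kcal/mol above the start, and the product faces a return barrier of 3.1 kcal/mol. This is one step of the cycle, from a complex treated as formed. One nitrogen of the chelating ligand is held only loosely by copper once this step has ended.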